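`COC(=O)c1ccc([CH2:8]/[CH:7]=[CH:4]\[CH:2]=[CH2:9])cc1`

Which groups stand at the reacting atoms? C8 is a methylene carbon. It carries a benzene ring, with a methyl ester group at the ring position opposite C8, and it is joined to C7 of a chain of five carbons that runs C8, C7, C4, C2, C9. C9 is a methylene end, and only hydrogen stands on C7, C4 and C2 beside the chain bonds. Drawn in full, with labels on the reacting atoms, the step is `COC(=O)c1ccc([CH2:8]/[CH:7]=[CH:4]\[CH:2]=[CH2:9])cc1>>COC(=O)c1ccc(/[CH:8]=[CH:7]\[CH:4]=[CH:2]/[CH3:9])cc1`.

The step drawn here, read from left to right, is a [1,5]-sigmatropic hydrogen shift.

Which bonds must change? H8-C8 breaks and H8-C9 forms. C8-C7 rises to a double bond and C7-C4 drops to a single bond. C4-C2 rises to a double bond and C2-C9 drops to a single bond. In the product, C9 has become a methyl group.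

What might one expect from these structures? The forecaster pictured C8 taking on radical-like character at the saddle point. The forecaster reasoned that the ring and its ester could spread that character out. That should lower the barrier somewhat against the unsubstituted parent. The forecaster expected the shift to run downhill. The forecaster reasoned that the methylene at C8 would break the conjugation between ring and diene. The product would join ring, ester and both double bonds in one conjugated system. The terminal alkene would also become an internal one bearing a methyl group. Both changes should stabilise the product.

How high is the barrier, then? Unless the sentence names something else, read every energy as electronic energy at ωB97M-V/def2-TZVP on geometries from B3LYP-D3(BJ)/def2-SVP in the gas phase and every barrier as measured from the reactant at its lowest located minimum. The calculation finds a barrier that comes to 37.7 kcal/mol in electronic energy above the reactant at its lowest located minimum at ωB97M-V/def2-TZVP//B3LYP-D3(BJ)/def2-SVP in the gas phase. The blind forecast of 33.0 kcal/mol for the barrier in electronic energy above the reactant at its lowest located minimum at ωB97M-V/def2-TZVP//B3LYP-D3(BJ)/def2-SVP in the gas phase came out 4.7 kcal/mol too low.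

How far does that barrier move when other methods read the same geometries? One set of structures, the saddle point and the minima on both sides as optimised at B3LYP-D3(BJ)/def2-SVP, gives a barrier in electronic energy above the reactant at its lowest located minimum in the gas phase of 33.1 kcal/mol at B3LYP-D3(BJ)/def2-SVP, 34.1 kcal/mol at B3LYP-D3(BJ)/6-31G(d), 36.6 kcal/mol at M06-2X/6-311+G(d,p), 36.3 kcal/mol at M06-2X/6-31G(d) and 37.7 kcal/mol at ωB97M-V/def2-TZVP. From B3LYP-D3(BJ)/def2-SVP to M06-2X/6-31G(d)//B3LYP-D3(BJ)/def2-SVP the barrier, counted from the reactant at its lowest located minimum, rises by 3.2 kcal/mol; both barriers are in electronic energy in the gas phase. In the same comparison, from B3LYP-D3(BJ)/def2-SVP to M06-2X/6-311+G(d,p)//B3LYP-D3(BJ)/def2-SVP the barrier, counted from the reactant at its lowest located minimum, rises by 3.5 kcal/mol; both barriers are in electronic energy in the gas phase.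

Where does the step lead? The path shows a reaction energy that comes to -5.3 kcal/mol in electronic energy between the minima at the two ends of the path at B3LYP-D3(BJ)/def2-SVP in the gas phase. The step ends with a reaction energy that comes to -3.1 kcal/mol in electronic energy between the minima at the two ends of the path at ωB97M-V/def2-TZVP//B3LYP-D3(BJ)/def2-SVP in the gas phase. The two species show a reaction energy that comes to -2.3 kcal/mol in electronic energy between the reactant and the product, each at its lowest located minimum at ωB97M-V/def2-TZVP//B3LYP-D3(BJ)/def2-SVP in the gas phase. As for the product side, the blind forecast of -7.0 kcal/mol for the reaction energy in electronic energy between the reactant and the product, each at its lowest located minimum at ωB97M-V/def2-TZVP//B3LYP-D3(BJ)/def2-SVP in the gas phase came out 4.7 kcal/mol too low.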